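The first thing a forecaster would fix on in `C[C@@H]([C@@H]1CN(Cc2ccccc2)CCN1C)N(c1nccc(-n2cnc3ccccc32)n1)[C:4](=[O:1])[O:6][C:8](C)(C)[CH3:2]>>C[C@@H]([C@@H]1CN(Cc2ccccc2)CCN1C)N(c1nccc(-n2cnc3ccccc32)n1)[C:4]([OH:1])=[O:6].C[C:8](C)=[CH2:2]` is the tertiary carbon C8, which should carry positive charge well. As drawn, the step is a loss of isobutene from a tert-butyl carbamate. In the reactant C4 carries the carbonyl oxygen O1 and the singly bonded oxygen O6, and O6 joins C4 to C8. C8 bears three methyl carbons, and C2 with its hydrogen H2 is one of them. The nitrogen on C4 bears a pyrimidine ring. As drawn, O1-H2 forms, and O6-C8 and C2-H2 break. In the products C4-O1 falls to a single bond, C4-O6 becomes double and C8-C2 rises to a double bond.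

The forecaster reasoned that the three carbon neighbours of C8 would stabilise the charge on that atom. It concluded that O6-C8 should stretch much further than the hydrogen transfer had progressed. The transition state should look like a tight ion pair, with a tert-butyl cation-like fragment sitting on a carbamate anion-like fragment. O1 would then act as an internal base on an acidified methyl hydrogen. The forecaster expected O6-C8 to be stretched well beyond its normal length. It expected C2-H2 to be only moderately extended, given the strong O1-H2 bond forming. The forecaster argued that nitrogen donation would make O1 more basic than in a simple ester, and it reasoned that this would lower the barrier a little. The forecaster reasoned that the pyrimidine ring would compete for the nitrogen lone pair, but it thought that the same ring would stabilise the negative charge developing on the carbamate unit. The forecaster assumed that the gas phase would offer no stabilisation of the separating charges, and it judged that the barrier would stay up on that account.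

The energies come next. Both energies and geometries are those of OrbMol v2 (a neural network potential). The potential was trained to match ωB97M-V with def2-TZVPD. Each electronic energy holds a correction from a small network taught on like steps at the potential's target DFT level. The scale is gas-phase electronic energy, from the starting minimum. This step carries a 12.4 kcal/mol reaction energy, between the two end minima, the products staying together as one complex. To go forward, the reactant has to clear a 41.8 kcal/mol barrier. The blind guess of 39.0 kcal/mol for the barrier proved 2.8 kcal/mol too low. The barrier is that of one starting conformer.

The geometry begins with the bond to the tertiary carbon. The reactant has O6-C8 of length 1.46 Å at the path's start, and the saddle point has O6-C8 of length 2.17 Å at the transition state. The guess of 2.30 Å for O6-C8 ended up 0.13 Å too long.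

Now the bond orders. The Wiberg bond orders were taken from GFN2-xTB. The calculation shows the two breaking bonds with an O6-C8 bond order of 0.20 at the saddle and a C2-H2 bond order of 0.53, and the forming bond with an O1-H2 bond order of 0.29. The remaining bonds of the reacting atoms show a C4-O1 bond order of 1.36, a C4-O6 bond order of 1.48 and a C8-C2 bond order of 1.36.

The moving hydrogen H2 remains. On the oxygen side, the optimised structure has O1-H2 measuring 1.38 Å in the transition structure, and the product has O1-H2 measuring 0.98 Å at the product end. On the carbon side, the reactant has C2-H2 of length 1.09 Å at the reactant end, and the saddle point has C2-H2 measuring 1.26 Å in the transition structure. The forecast of 1.27 Å for C2-H2 was 0.01 Å too long. Electronic energies include no zero-point energy, and a hydrogen moves in this step.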